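On seeing `CC(=O)c1ccc(-c2ccc[c:3]([N:7]=[N+:6]=[N-:9])[n:5]2)cc1>>CC(=O)c1ccc(-c2ccc[c:3]3[n:7][n:6][n:9][n:5]23)cc1`, the forecaster thought of an azide closing onto the nitrogen of its own pyridine ring. The step drawn here, read from left to right, is an azide-tetrazole ring closure. The left-hand structure carries the azide chain N7, N6, N9 on C3, and C3 is bonded to the ring nitrogen N5. The other neighbour of N5 is the ring carbon that bears the acetylphenyl group, whose phenyl ring holds the acetyl group para to the pyridine. The right-hand structure has a five-membered ring of four nitrogens and one carbon, fused to the six-membered ring. The one bond that forms is N5-N9, and no bond is drawn as breaking.

The forecaster pictured a pericyclic closure in which the azide would simply bend and no bond would break outright. It reasoned that the acetylphenyl group would drain some density from N5 and make the closure somewhat harder. It reasoned too that the same group would stand close to where N9 would arrive, and that the phenyl ring would have to twist at a cost. The forecaster assumed that the lowest reactant minimum would be the conformer with the azide pointing away from N5. That should add the rotation into the reactive conformer to the barrier, and the forecaster argued that forming the ring would cost entropy as well. The forecaster inferred a figure for the barrier from these costs. For the forming bond, the forecaster reasoned that the distance at the transition state would lie midway between the distance in the reactive conformer and the product bond. It inferred that the transition state would be central on the path.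

How high is the climb, how long is N5-N9 at its top, and where on the path does that top lie? Turning to the calculation, energies are given in free energy (harmonic, 1 M) at ωB97M-V/def2-TZVP//B3LYP-D3(BJ)/def2-SVP in the gas phase, unless something else is named, and a barrier is counted from the reactant at its lowest located minimum. For the overall balance of the step, the calculation gives a reaction energy of 0.2 kcal/mol in free energy (harmonic, 1 M) between the separate, relaxed molecules of the two sides at ωB97M-V/def2-TZVP//B3LYP-D3(BJ)/def2-SVP in the gas phase. A saddle point connects the two structures, with a single imaginary frequency of 287i cm-1, and the path runs in one stage. Between the open azide and the closed ring the computed path places a barrier in free energy (harmonic, 1 M) above the reactant at its lowest located minimum at ωB97M-V/def2-TZVP//B3LYP-D3(BJ)/def2-SVP in the gas phase that comes to 21.0 kcal/mol. The blind forecast of 24.0 kcal/mol for the barrier in free energy (harmonic, 1 M) above the reactant at its lowest located minimum at ωB97M-V/def2-TZVP//B3LYP-D3(BJ)/def2-SVP in the gas phase came out 3.0 kcal/mol too high.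

The optimised structure has N5-N9 at 1.96 Å at the transition state. On the length of the forming bond, the forecast of 2.00 Å for N5-N9 came out 0.04 Å too long, which counts as a hit. The path ends with N5-N9 at 1.36 Å at the product end of the path.

As for the bonding, the charges are IAO charges and the bond orders are of Wiberg's kind, in the IAO basis, at B3LYP-D3(BJ)/def2-SVP. The three changing bonds stand at a bond order of 0.47 for N5-N9 at the transition state, a bond order of 1.18 for C3-N7 and a bond order of 2.06 for N6-N9. At the ring nitrogen the path runs from N5 with a charge of -0.33 e at the reactant end of the path to N5 with a charge of -0.19 e at the transition state. At the azide terminus it runs from N9 with a charge of -0.13 e at the reactant end of the path to N9 with a charge of -0.09 e at the transition state. Measured on the bond order, N5-N9 has covered 39% of the way to its product bond order. As to the place of the saddle point on the path, the blind forecast that the transition state would be central does not hold: this is an early transition state.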